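The question is which bonds change in `[H]/N=[CH:9]/[NH:3]C/[CH:5]=[CH:8]\C>>[H]/N=[CH:9]/[CH:8](C)[CH:5]1C[NH:3]1` and how far the barrier of this step is corrected. C9-C8 and N3-C5 have to be made, and N3-C9 has to be broken. The class of this step gathers steps that start from one molecule, drawn from two public data sets and recomputed at one level, in each of which, as here, a carbon-carbon bond forms, a carbon-nitrogen bond forms, a carbon-nitrogen bond breaks and a carbon-carbon double bond becomes a single bond. The class takes in which changing bonds share an atom and leaves out all else in a structure; in size the members go up to 10 non-hydrogen atoms. The reactant is an open chain. At one end, C9 bears one hydrogen and a double bond to a terminal nitrogen that carries its own hydrogen, and a single bond joins C9 to N3. N3 bears one hydrogen and a methylene group, and this methylene links N3 to C5. C5 and C8 are the two carbons of the carbon-carbon double bond, each with one hydrogen, and C8 carries the methyl group that ends the chain. At the saddle point the reacting atoms C9, N3, C5 and C8 form a ring of four atoms. C5-C8 drops to a single bond in the same step. New in the product is a three-membered ring of N3, C5 and the methylene carbon, closed by N3-C5, with one hydrogen on N3 and one on C5. Outside that ring C5 bears C8, which now holds C9 through the new bond C9-C8, beside its methyl group and one hydrogen. In this class one molecule passes through the saddle point; level, geometries and harmonic frequencies: B3LYP-D3(BJ)/def2-SVP, gas phase; both barriers count from the minimum at the reactant end of the path. The zero-point energy is the vibrational energy left at absolute zero; the saddle point's share less the starting point's is added to the electronic barrier. This step's barrier goes from 80.2 kcal/mol in electronic energy to 78.5 kcal/mol with zero-point energy: by -1.7 kcal/mol. The class is counted over 180 steps: their median correction is -2.0 kcal/mol, and four in five of them fall between -3.8 kcal/mol and -1.2 kcal/mol; the step told here lies inside that range. The rule to carry over: electronic barrier less 2.0 kcal/mol gives the barrier with zero-point energy, within 1.8 kcal/mol for at least four in five counted steps. What the median correction gives here, 78.2 kcal/mol, misses the computed 78.5 kcal/mol by 0.3 kcal/mol: inside the margin.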